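Take the groups on the reacting atoms, and start with the alkene `[CH2:7]=[C:2](C)SC`. Its C2 carries a methyl group and a sulfur atom with a methyl group of its own, and next to C2 you find C7, a methylene end. Now turn to the partner `[CH2:4]=[O+:6][O-:5]`. You see another methylene end at C4, bonded to the central O6, which bears the formal positive charge, and beyond O6 the terminal O5, which bears the formal negative charge. Put the two molecules side by side and you have the step as drawn: `[CH2:4]=[O+:6][O-:5].CS[C:2](C)=[CH2:7]>>CS[C@@:2]1(C)[CH2:4][O:6][O:5][CH2:7]1`. The step drawn here, read from left to right, is a 1,3-dipolar cycloaddition of a carbonyl oxide to an alkene.

Read the labels across the arrow. C4-C2 forms and O5-C7 forms. Each new bond joins the two molecules, one at each end of the chain C4, O6, O5 and one at each end of the alkene unit C2, C7. You will notice that C2, the carbon with the two groups, bonds to the carbon C4, while C7 bonds to the oxygen O5. C4-O6 drops to a single bond, and C2-C7 drops to a single bond. O6 keeps both its neighbours, C4 and O5. The product `CS[C:2]1(C)[CH2:4][O:6][O:5][CH2:7]1` holds a five-membered ring with two oxygens side by side. Go round that ring by label and you pass C2, C4, O6, O5 and C7, then return to C2. The formal charges on O6 and O5 are gone in the drawing of the product.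

You have the atoms, and now you need the path. Two conventions for what comes. The level is B3LYP-D3(BJ)/def2-SVP in the gas phase and the energies are given in electronic energy, unless something else is named; a barrier is counted from the complex of the two partners. Bond orders are Wiberg bond orders in the IAO basis and charges are IAO charges. The path has a single stage.

Keep your eye on C4 and C2, and on O5 and C7. In the calculation, 25% into the stretch of the path in which the bonds change, the electronic energy at B3LYP-D3(BJ)/def2-SVP in the gas phase stands at 6.9 kcal/mol above the complex of the two partners; C4-C2 is 2.44 Å long (bond order 0.17), O5-C7 is 2.44 Å long (0.16).

Where does the transition state lie? The transition state comes at 35% of the stretch of the path in which the bonds change. How high is the climb to it? The calculation gives a barrier in electronic energy above the complex of the two partners at B3LYP-D3(BJ)/def2-SVP in the gas phase that comes to 7.5 kcal/mol. Beside it stands a barrier in electronic energy above the complex of the two partners at ωB97M-V/def2-TZVP//B3LYP-D3(BJ)/def2-SVP in the gas phase that comes to 8.5 kcal/mol. And how far have the bond changes come at that saddle point? Judged by how far the bond changes have come at the transition state, 25% on average (under 40% early, over 60% late), the transition state is early; the per cent of the stretch says where it lies on the way, which is another measure.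

Now go on along the computed path, to the same four atoms C4, C2, O5 and C7. 50% into the stretch of the path in which the bonds change, the electronic energy at B3LYP-D3(BJ)/def2-SVP in the gas phase stands at 5.3 kcal/mol above the complex of the two partners; C4-C2 is 2.12 Å long (bond order 0.45), O5-C7 is 2.19 Å long (0.41).

At 50% of that stretch the path is not yet at its end: the energy there lies 57.7 kcal/mol above the minimum at the product end of the path. The step has a reaction energy of -52.4 kcal/mol in electronic energy between the minima at the two ends of the path at B3LYP-D3(BJ)/def2-SVP in the gas phase.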